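The molecule `CC(C)C/[C:7](=[CH:1]/[O:4][C:3](C)=O)[C:9](C)=[O:2]` carries two oxygen functions on a short carbon chain. C1 bears O4, and O4 holds the acetyl carbon C3. C7 bears the ketone carbon C9, with its methyl group and its carbonyl oxygen O2, and the isobutyl group also sits on C7. In `C[C:3](=O)[O:4]/[CH:1]=[C:7](/c1ccncc1)[C:9](C)=[O:2]` the 4-pyridyl ring stands on C7 in place of the isobutyl group, and that group is the one change between the two members.

The step as drawn for the isobutyl member is `CC(C)C/[C:7](=[CH:1]/[O:4][C:3](C)=O)[C:9](C)=[O:2]>>CC(C)C/[C:7]([CH:1]=[O:4])=[C:9](\C)[O:2][C:3](C)=O`. C3 passes from one oxygen to the other: O2-C3 forms and O4-C3 breaks. In the same step C1-O4 rises to a double bond, as does C9-C7, while C7-C1 and O2-C9 each drop to a single bond. The varied group therefore stands on an atom that forms and breaks no bond as drawn, though both of its bonds within the chain change their drawn order. C7 is the middle atom of the chain from O4 to O2, and each of these two oxygens stands two bonds away from it.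

What does the exchange of the group on C7 do to the barrier? How long are the two bonds to C3 at each saddle point, and where does each step end?

For the energies, what follows is electronic energy at ωB97M-V/def2-TZVP on geometries from B3LYP-D3(BJ)/def2-SVP in the gas phase wherever nothing else is named, with each barrier counted from the reactant at its lowest located minimum. Across the pair, from the isobutyl member to the 4-pyridyl member the barrier in electronic energy above the reactant at its lowest located minimum at ωB97M-V/def2-TZVP//B3LYP-D3(BJ)/def2-SVP in the gas phase goes down by 1.2 kcal/mol, from 18.6 kcal/mol to 17.4 kcal/mol.

Now the forming bond, which joins C3 to the ketone oxygen. The optimised saddle points have O2-C3 at 1.72 Å at the transition state of the isobutyl member and O2-C3 at 1.75 Å at the transition state of the 4-pyridyl member. The breaking bond links C3 to the oxygen on C1, and here the calculation has O4-C3 at 1.74 Å at the transition state of the isobutyl member and O4-C3 at 1.77 Å at the transition state of the 4-pyridyl member.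

Each saddle point also allows its two bonds to be set against each other. Within the first member, O2-C3 at the transition state of the isobutyl member, 1.72 Å, and O4-C3, 1.74 Å, are about the same. Within the second, O2-C3 at the transition state of the 4-pyridyl member, 1.75 Å, and O4-C3, 1.77 Å, are about the same.

How far has each bond come? Here the bond orders are of Wiberg's kind, in the IAO basis, at B3LYP-D3(BJ)/def2-SVP. The two members are about the same in the share of its change in bond order that O2-C3 has made and the share of its change in bond order that O4-C3 has made, all at the transition state. Along the path, the transition state is central in both members.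

The steps end at `C[C:3](=O)[O:2]/[C:9](C)=[C:7](\[CH:1]=[O:4])CC(C)C` and `C[C:3](=O)[O:2]/[C:9](C)=[C:7](\[CH:1]=[O:4])c1ccncc1`, each an aldehyde with the acetyl unit now on O2. For these two ends, the reaction energy in electronic energy between the separate, relaxed molecules of the two sides at ωB97M-V/def2-TZVP//B3LYP-D3(BJ)/def2-SVP in the gas phase for the isobutyl member, 3.5 kcal/mol, is higher than that for the 4-pyridyl member, 2.2 kcal/mol.

The geometry optimisation itself yields a barrier for the isobutyl member of 16.6 kcal/mol in electronic energy above the reactant at its lowest located minimum at B3LYP-D3(BJ)/def2-SVP in the gas phase. From the same kind of optimisation comes a barrier for the 4-pyridyl member of 15.6 kcal/mol in electronic energy above the reactant at its lowest located minimum at B3LYP-D3(BJ)/def2-SVP in the gas phase.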